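Start with the two molecules as drawn, `C[C:2](=[CH2:3])[C:8](Cl)=[CH2:4]` and `[CH2:7]=[O:9]`. In the first, C2 bears a methyl group and C8 bears a chlorine; C3 and C4 are methylene ends. In the second, C7 is a methylene carbon and O9 is its oxygen.

Which bonds must change to give `C[C:2]1=[C:8](Cl)[CH2:4][CH2:7][O:9][CH2:3]1`? C4-C7 forms and C3-O9 forms. C4-C8, C2-C3 and C7-O9 each drop to a single bond, while C8-C2 rises to a double bond. The product is a six-membered ring with one oxygen in it, and its double bond carries both the methyl group and the chlorine.

How high should the climb be? The forecaster reasoned that the carbonyl partner would react reluctantly, since its pi bond was thought to be strong and polarised. It reasoned that chlorine should deactivate the four-carbon partner mildly and that the methyl group should give a small push the other way. The forecaster judged that both groups, standing on the inner carbons, would do next to nothing for the barrier. It also expected a cost for turning the four-carbon chain into the shape needed for ring closure.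

How much energy should come out? The forecaster argued that two pi bonds would be traded for two sigma bonds. It expected the strong carbonyl pi bond to hold the release below that of an all-carbon case.

A convention comes before any energy: the level is ωB97M-V/def2-TZVP//B3LYP-D3(BJ)/def2-SVP in the gas phase and the energies are given in electronic energy, unless something else is named; a barrier is counted from the separated molecules.

For this saddle point the calculation finds a 21.8 kcal/mol barrier in electronic energy above the separated molecules at ωB97M-V/def2-TZVP//B3LYP-D3(BJ)/def2-SVP in the gas phase. The blind forecast of 24.0 kcal/mol for the barrier in electronic energy above the separated molecules at ωB97M-V/def2-TZVP//B3LYP-D3(BJ)/def2-SVP in the gas phase came out 2.2 kcal/mol too high.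

Across the whole step, the two sides are separated by a reaction energy in electronic energy between the separate, relaxed molecules of the two sides at ωB97M-V/def2-TZVP//B3LYP-D3(BJ)/def2-SVP in the gas phase that comes to -34.4 kcal/mol. On this quantity, the blind forecast of -28.0 kcal/mol for the reaction energy in electronic energy between the separate, relaxed molecules of the two sides at ωB97M-V/def2-TZVP//B3LYP-D3(BJ)/def2-SVP in the gas phase came out 6.4 kcal/mol too high.

What do other levels make of the same geometries? With the saddle point and the minima on both sides kept as optimised at B3LYP-D3(BJ)/def2-SVP, the barrier in electronic energy above the separated molecules in the gas phase comes to 15.8 kcal/mol at B3LYP-D3(BJ)/def2-SVP, 21.7 kcal/mol at M06-2X/def2-TZVP, 15.6 kcal/mol at PBE0-D3(BJ)/def2-TZVP, 21.2 kcal/mol at ωB97X-D/6-311+G(d,p) and 21.8 kcal/mol at ωB97M-V/def2-TZVP.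

Each can be set against the geometry's own level. In electronic energy in the gas phase, the change from B3LYP-D3(BJ)/def2-SVP to M06-2X/def2-TZVP//B3LYP-D3(BJ)/def2-SVP raises the barrier, counted from the separated molecules, by 5.9 kcal/mol. In electronic energy in the gas phase, the change from B3LYP-D3(BJ)/def2-SVP to ωB97X-D/6-311+G(d,p)//B3LYP-D3(BJ)/def2-SVP raises the barrier, counted from the separated molecules, by 5.3 kcal/mol. In electronic energy in the gas phase, the change from B3LYP-D3(BJ)/def2-SVP to PBE0-D3(BJ)/def2-TZVP//B3LYP-D3(BJ)/def2-SVP moves the barrier, counted from the separated molecules, by 0.3 kcal/mol, which counts as about the same.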